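`C[CH:9](C)[NH:8][C:6](C)(C)[CH:4](C)C`

Which bonds between C4, C6, C9 and H9 have to be made and broken in `C[CH:9](C)[NH:8][C:6](C)(C)[CH:4](C)C>>C[C:9](C)=[NH+:8][C-:6](C)C.C[CH2:4]C`? What changes in this step is this: a carbon-hydrogen bond forms, a carbon-carbon bond breaks, a carbon-hydrogen bond breaks and a carbon-nitrogen single bond becomes a double bond; the class of this step holds steps that start from one molecule, taken from two public data sets and computed anew, that share one pattern of such changes with it. In the steps of one class the same bonds change and the same ones share an atom; the members have at most 10 non-hydrogen atoms.

What is the starting molecule? It is a single neutral secondary amine, `C[CH:9](C)[NH:8][C:6](C)(C)[CH:4](C)C`, built from nine carbons and one nitrogen, and six of those carbons are methyl groups. N8 carries one hydrogen and is bonded to two carbons, C9 and C6.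

What sits at each of the reacting carbons? C9 is the central carbon of an isopropyl group: it bears two methyl groups and H9. C6 bears no hydrogen: its four bonds go to N8, to two methyl groups and to C4. C4 is the central carbon of a second isopropyl group, with one hydrogen of its own and two methyl groups.

Which changes fall on which atoms? At C4, C6-C4 breaks and C4-H9 forms. At C9, C9-H9 breaks and C9-N8 rises to a double bond.

What shape do the reacting atoms take at the saddle point? There C4, H9, C9, N8 and C6 form a ring of five atoms.

What is new in the products? One molecule has become two. Propane, `C[CH2:4]C`, has H9 as the second hydrogen on its central carbon, C4. The other product, `C[C:9](C)=[NH+:8][C-:6](C)C`, has a new double bond between C9 and N8, a formal positive charge on N8 and a formal negative charge on C6.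

The two barriers told here count from the minimum at the reactant end of the path; in this class one molecule passes through the saddle point; all at B3LYP-D3(BJ)/def2-SVP, geometries and harmonic frequencies too, as an ideal gas at 298.15 K and 1 atm.

A free energy of activation holds more than the electronic barrier: the changes in zero-point energy and thermal enthalpy, and the entropy change times minus the temperature.

A correction of -7.1 kcal/mol leads from this step's barrier of 72.6 kcal/mol in electronic energy to 65.5 kcal/mol in free energy.

-1.8 kcal/mol is the entropy term by itself: translation and nearly all rotation of the single molecule carry through to the saddle point unchanged.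

-6.3 kcal/mol is the median correction over 69 of the class's steps, and -7.3 kcal/mol to -4.1 kcal/mol holds four in five of them; the step told here lies inside that range.

Taking 6.3 kcal/mol off the electronic barrier of each of these steps gave the one in free energy to within 2.2 kcal/mol in at least four cases in five: the margin to keep.

Here: 72.6 kcal/mol less 6.3 kcal/mol leaves 66.3 kcal/mol, against 65.5 kcal/mol computed: 0.8 kcal/mol apart, inside the margin. B3LYP-D3(BJ)/def2-SVP puts this step's electronic barrier too low: on the same geometries ωB97M-V/def2-TZVP gives 83.6 kcal/mol.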